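Before any number, what do the structures themselves show? The step is drawn as `O=[C:9]=[CH:3]F.FC(F)(F)C=[C:4]=[O:7]>>O=[C:9]1[C@H:3](F)/[C:4](=C/C(F)(F)F)[O:7]1`. C3 carries a fluorine and a hydrogen and is double-bonded to C9, which holds a terminal oxygen. C4 is double-bonded to O7 and to a carbon that bears a hydrogen and the trifluoromethyl group. C3-C4 and C9-O7 are the new bonds, while C3-C9 drops to a single bond and C4-O7 does the same. The product holds a four-membered ring.

The step drawn here, read from left to right, is a [2+2] cycloaddition of two ketenes to a 4-alkylidene beta-lactone (the diketene type).

How high is the saddle point between the two ends? And which number deserves the name barrier? An answer needs a convention first: energies are given in electronic energy at ωB97M-V/def2-TZVP//B3LYP-D3(BJ)/def2-SVP in the gas phase, unless something else is named, and a barrier is counted from the separated molecules. This step has a barrier of 12.3 kcal/mol in electronic energy above the separated molecules at ωB97M-V/def2-TZVP//B3LYP-D3(BJ)/def2-SVP in the gas phase.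

That describes motionless nuclei, so what has to be known once they vibrate? Once the vibrations enter, the step has a barrier of 13.5 kcal/mol in electronic energy with zero-point energy above the separated molecules at ωB97M-V/def2-TZVP//B3LYP-D3(BJ)/def2-SVP in the gas phase. What of thermal motion? Thermal motion brings a barrier of 13.0 kcal/mol in enthalpy above the separated molecules at ωB97M-V/def2-TZVP//B3LYP-D3(BJ)/def2-SVP in the gas phase. One further kind of energy remains to be asked about. The step then has a barrier of 25.2 kcal/mol in free energy (harmonic, 1 atm) above the separated molecules at ωB97M-V/def2-TZVP//B3LYP-D3(BJ)/def2-SVP in the gas phase.

Can the softest vibrations be trusted as harmonic? The treatment of low modes after Grimme gives each vibration an entropy between that of a harmonic oscillator and that of a free rotor, the closer to the rotor the softer the vibration, while zero-point energy and enthalpy stay harmonic. With that treatment the step has a barrier of 26.1 kcal/mol in free energy (low modes after Grimme, 1 atm) above the separated molecules at ωB97M-V/def2-TZVP//B3LYP-D3(BJ)/def2-SVP in the gas phase. What does the standard state do? Under the other reference the same treatment yields a barrier of 24.2 kcal/mol in free energy (low modes after Grimme, 1 M) above the separated molecules at ωB97M-V/def2-TZVP//B3LYP-D3(BJ)/def2-SVP in the gas phase.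

So far every count began from the separated molecules. The two ketenes can also be taken from the point where they have already met. Is the barrier counted from there a different number? Here the step has a barrier of 14.9 kcal/mol in electronic energy above the complex of the two partners at ωB97M-V/def2-TZVP//B3LYP-D3(BJ)/def2-SVP in the gas phase. Asked again for the last of the treatments above, it has a barrier of 17.4 kcal/mol in free energy (low modes after Grimme, 1 M) above the complex of the two partners at ωB97M-V/def2-TZVP//B3LYP-D3(BJ)/def2-SVP in the gas phase. How far apart do the two zeros lie? Counted from the complex of the two partners the barrier in electronic energy at B3LYP-D3(BJ)/def2-SVP in the gas phase is 4.7 kcal/mol higher than counted from the separated molecules. One caution: in a basis of this size each partner borrows the other's basis functions once the two are close, which lowers the complex and the transition state by a few kcal/mol against the separated molecules (basis-set superposition).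

Where does the step lead? The path ends in the ring, with a reaction energy in electronic energy between the minima at the two ends of the path at B3LYP-D3(BJ)/def2-SVP in the gas phase that comes to -31.3 kcal/mol and a reaction energy in electronic energy between the minima at the two ends of the path at ωB97M-V/def2-TZVP//B3LYP-D3(BJ)/def2-SVP in the gas phase that comes to -33.7 kcal/mol.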